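Let us read the board from the left. One partner, `CC(=O)c1cc[n:6]cc1`, is a six-membered ring with one nitrogen in it and an acetyl group on the ring carbon across from that nitrogen. We call the nitrogen N6, and as drawn it carries no substituent. The other partner, `C=C[CH2:3][Br:8]`, has a methylene carbon, C3, that holds the bromine Br8 on one side and a vinyl group on the other. With labels on the reacting atoms, the step reads `CC(=O)c1cc[n:6]cc1.C=C[CH2:3][Br:8]>>C=C[CH2:3][n+:6]1ccc(C(C)=O)cc1.[Br-:8]`. As drawn, from left to right, this step is a Menshutkin-type alkylation of an azine at nitrogen by an alkyl halide. N6-C3 forms and C3-Br8 breaks, so the right side shows a ring cation and a bromide anion.

From the structures one would expect the acetyl group to make N6 a somewhat weaker nucleophile, and that should raise the barrier. The vinyl group beside C3 should lower it, and bromide should leave readily. The forecaster judged these pulls against each other and named a figure for the barrier. The forecaster reasoned that the carbon-bromine bond would have to stretch before the nitrogen could bond, so C3-Br8 should change before N6-C3. It expected a central transition state from a step that should release energy. The path should run in one stage through a single saddle, with no hidden intermediate.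

For the numbers that come next, energies are given in electronic energy at B3LYP-D3(BJ)/ma-def2-SVP (with p functions on hydrogen) in a conductor-like polarizable continuum model of acetonitrile, unless something else is named, and a barrier is counted from the complex of the two partners; the geometries were optimised in that medium too. The charges are IAO charges and the bond orders are of Wiberg's kind, in the IAO basis.

We look at C3 with its neighbours N6 and Br8: at 27% of the stretch of the path in which the bonds change the electronic energy at B3LYP-D3(BJ)/ma-def2-SVP (with p functions on hydrogen) in a conductor-like polarizable continuum model of acetonitrile is 11.1 kcal/mol above the complex of the two partners, with N6-C3 at 2.48 Å (bond order 0.12), C3-Br8 at 2.36 Å (0.62).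

Where does the transition state lie? The transition state lies at 43% of the stretch of the path in which the bonds change. The blind forecast that the transition state would be central holds: the two forming and breaking bonds have made 40% of their change in bond order at the transition state, on average: by that measure (under 40% early, over 60% late) it is central; where it lies on the way, in per cent of the stretch, is another measure.

Now the height of the transition state: the calculation gives a barrier of 18.9 kcal/mol in electronic energy above the complex of the two partners at ωB97M-V/def2-TZVP//B3LYP-D3(BJ)/ma-def2-SVP (with p functions on hydrogen) in a conductor-like polarizable continuum model of acetonitrile. Beside it stands a barrier of 12.7 kcal/mol in electronic energy above the complex of the two partners at B3LYP-D3(BJ)/ma-def2-SVP (with p functions on hydrogen) in a conductor-like polarizable continuum model of acetonitrile. The blind forecast of 20.0 kcal/mol for the barrier in electronic energy above the complex of the two partners at B3LYP-D3(BJ)/ma-def2-SVP (with p functions on hydrogen) in a conductor-like polarizable continuum model of acetonitrile came out 7.3 kcal/mol too high.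

And the sequence of the two bonds along the path? The blind forecast that C3-Br8 would change before N6-C3 along the path has the numbers leaning in its favour: they put C3-Br8 ahead, though not by enough on every measure for a firm call. As to the shape of the path, the forecast that the path would run in one stage holds: along the path the bonds change in one stage.

Now we read N6-C3 and C3-Br8 once again: at 50% of the stretch of the path in which the bonds change the electronic energy at B3LYP-D3(BJ)/ma-def2-SVP (with p functions on hydrogen) in a conductor-like polarizable continuum model of acetonitrile is 12.4 kcal/mol above the complex of the two partners, with N6-C3 at 2.22 Å (bond order 0.30), C3-Br8 at 2.62 Å (0.34).

At 50% of that stretch the path is not yet at its end: the energy there lies 31.5 kcal/mol above the minimum at the product end of the path. The calculation gives a -19.1 kcal/mol reaction energy in electronic energy between the minima at the two ends of the path at B3LYP-D3(BJ)/ma-def2-SVP (with p functions on hydrogen) in a conductor-like polarizable continuum model of acetonitrile.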